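`COC(=O)[C:6](C(C)=O)=[N+:1]=[N-:3].C1[CH:4]=[CH:2]1`

Two carbonyl-bearing groups, a methyl ester and an acetyl group, sit on the diazo carbon C6 in the reaction `COC(=O)[C:6](C(C)=O)=[N+:1]=[N-:3].C1[CH:4]=[CH:2]1>>COC(=O)[C@:6]1(C(C)=O)[N:1]=[N:3][C@@H:2]2C[C@H:4]12`. The step drawn here, read from left to right, is a 1,3-dipolar cycloaddition of a diazo compound to an alkene.

The diazo compound `COC(=O)[C:6](C(C)=O)=[N+:1]=[N-:3]` carries a chain of three reacting atoms. C6 is doubly bonded to N1, which bears the formal positive charge, and N1 is doubly bonded to the terminal nitrogen N3, which bears the formal negative charge. C6 has no hydrogen: its two remaining bonds go to the carbonyl carbon of the ester and the carbonyl carbon of the acetyl group. The alkene `C1[CH:4]=[CH:2]1` is cyclopropene, a three-membered ring of carbon atoms. Its double bond joins C4 and C2, each of which bears one hydrogen, and both are bonded to the same methylene carbon, the third ring atom. This molecule carries no substituent, and as drawn C4 and C2 are equivalent.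

The two ends of the chain, C6 and N3, meet the two alkene carbons. C6-C4 forms as a new carbon-carbon bond, and N3-C2 forms as a new carbon-nitrogen bond. C6-N1 drops to a single bond, and C4-C2 drops to a single bond. N1-N3 is drawn as a double bond on each side of the arrow. Nothing breaks apart, and the two formal charges are gone from the drawn product.

The product `COC(=O)[C@:6]1(C(C)=O)[N:1]=[N:3][C@@H:2]2C[C@@H:4]21` is a neutral bicycle: a new five-membered ring of C6, N1, N3, C2 and C4 holds the nitrogen-nitrogen double bond and shares C4-C2 with the three-membered ring. C6 now bears the ester, the acetyl group, N1 and C4, while C2 bears N3 and one hydrogen, and C4 bears C6 and one hydrogen.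

B3LYP-D3(BJ)/def2-SVP for energies, geometries and harmonic frequencies alike, ideal gases at 298.15 K and 1 atm each; in this class two molecules meet at the saddle point, and barriers count from the separated molecules. Added here are the changes in zero-point energy and thermal enthalpy and the entropy term, which is minus the temperature times the change in entropy. The barrier goes from 13.1 kcal/mol in electronic energy to 26.1 kcal/mol in free energy: by +13.0 kcal/mol. By itself the entropy term is +12.6 kcal/mol: two molecules that moved freely are one unit at the saddle point, and that motion is now vibration. In the 641 reactions counted for this class the median correction is +14.4 kcal/mol, four in five from +13.4 kcal/mol to +15.5 kcal/mol; here it lies under that range. A margin of 1.1 kcal/mol around the electronic barrier plus 14.4 kcal/mol took in at least four in five of these reactions: keep it for a further reaction. Here: 13.1 kcal/mol plus 14.4 kcal/mol makes 27.5 kcal/mol, against 26.1 kcal/mol computed: 1.4 kcal/mol apart, outside the margin.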